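In `[H]\N=[CH:1]/[C:5](=[C:2](O)/C=N/[H])[NH2:9]>>[H]/N=[CH:1]\[C:2](O)(/C=N/[H])[C-:5]=[NH2+:9]`, C2-C1 is the bond to be made and C5-C1 the bond to be broken. Its class: steps of two public data sets, computed anew, in which bonds between the same elements form, break and change their order in the same pattern.

The reactant, `[H]\N=[CH:1]/[C:5]([NH2:9])=[C:2](O)/C=N/[H]`, is a neutral open chain with no ring, built around the double bond between C2 and C5. Each of these two carbons bears two groups and no hydrogen. C5 carries the amino group, whose nitrogen is N9, and an iminomethyl group, whose carbon is C1. C2 carries a hydroxyl group and a further iminomethyl group, whose atoms bear no labels. Both iminomethyl groups end in a carbon-nitrogen double bond with a hydrogen on the nitrogen.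

The group on C1 is the one that changes its place: it shifts from C5 to the neighbouring C2, and it keeps its hydrogen and its carbon-nitrogen double bond. C5-C1 breaks and C2-C1 forms in the same step. At the saddle point, C1, C2 and C5 form a three-membered ring, and C5-N9 lies outside it. The hydroxyl group and the further iminomethyl group stay on C2, and N9 stays on C5 with its two hydrogens.

The product, `[H]/N=[CH:1]\[C:2](O)([C-:5]=[NH2+:9])/C=N/[H]`, is neutral overall and has no ring as drawn. C2 now bears four single bonds: to C1, to C5, to the hydroxyl oxygen and to the carbon of the further iminomethyl group. C2-C5 drops to a single bond. C5-N9 rises to a double bond. C5 now has two neighbours, C2 and N9, and bears a formal negative charge, while N9 bears a formal positive charge.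

On geometries from B3LYP-D3(BJ)/def2-SVP throughout: electronic energies in the gas phase, with barriers from the minimum at the reactant end of the path. At M06-2X/def2-TZVP this step's barrier is 64.9 kcal/mol, at ωB97M-V/def2-TZVP 64.8 kcal/mol: a move by -0.1 kcal/mol. That move has a median of -0.3 kcal/mol in its class (116 steps computed alike) and runs from -1.1 kcal/mol to +0.6 kcal/mol in eight of ten: this step lies inside that span. The class's median move, -0.3 kcal/mol, is small: what counts on a next step of this class computed alike is the allowance: the barrier at M06-2X/def2-TZVP with the median added came within 0.9 kcal/mol of the barrier at ωB97M-V/def2-TZVP in eight of ten or more of these steps. For this step the sum is 64.6 kcal/mol and the barrier at ωB97M-V/def2-TZVP 64.8 kcal/mol: 0.2 kcal/mol apart, within the allowance; with nothing added the two barriers lie 0.1 kcal/mol apart; this step is itself among the 116 steps counted.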